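Which groups sit on or next to the reacting atoms in `C[C:3]#[N+:7][C-:9](C1CCCC1)[CH:8]=[CH2:6]>>C[C:3]1=[N:7][C:9](C2CCCC2)=[CH:8][CH2:6]1`? C3 carries a methyl group, and C6 is a methylene end with two hydrogens. C6 is bonded to C8, which bears one hydrogen. C8 is bonded to C9, which carries a cyclopentyl group and is also bonded to N7.

The step drawn here, read from left to right, is a 1,5-electrocyclisation of a C-vinyl nitrile ylide.

What is each molecule? The reactant is the ylide itself: C3 is triply bonded to N7, which has a formal positive charge, and C9 has a formal negative charge. The product has no formal charges. It is a five-membered ring of C3, N7, C9, C8 and C6, with four carbons and one nitrogen.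

Which bonds are new, and which are gone? There is one new bond: C3-C6 forms and closes the ring. No bond breaks as drawn.

What else differs between the two drawings? C8-C6 drops to a single bond, and C9-C8 rises to a double bond. The triple bond of the reactant stands as a double bond in the ring of the product. C3 has three neighbours on the product side: the methyl carbon, N7 and C6.

The two levels differ in how the energy is computed, not in the structures: the geometries are those of B3LYP-D3(BJ)/def2-SVP; the energies are electronic, in the gas phase; reaction energies are differences between the reactant and the product, each at its lowest located minimum.

For this step the calculation gives a reaction energy of -44.2 kcal/mol at B3LYP-D3(BJ)/def2-SVP and of -43.1 kcal/mol at B3LYP-D3(BJ)/def2-TZVP, a shift of +1.1 kcal/mol.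

Within the class, over 99 counted steps, the shift has its median at +1.2 kcal/mol; +0.6 kcal/mol to +1.9 kcal/mol holds eight of ten; this step, one of those counted, lies inside that span.

With a further step of this class in hand, add 1.2 kcal/mol to its reaction energy at B3LYP-D3(BJ)/def2-SVP to estimate the one at B3LYP-D3(BJ)/def2-TZVP, with a margin of 0.7 kcal/mol, as far as that span reaches from the median; the margin is on the shift between the two levels alone, not on how accurate either level is.

For this step the rule yields -44.2 kcal/mol plus 1.2 kcal/mol, that is -43.0 kcal/mol; the calculation at B3LYP-D3(BJ)/def2-TZVP has -43.1 kcal/mol; the two values lie 0.1 kcal/mol apart, inside the margin. With the geometries unchanged, a better level, ωB97M-V/def2-TZVP, gives this step a reaction energy of -53.4 kcal/mol.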